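The bonds to be made in `N#CC[C:3](CC#N)=[S+:5][O-:6].C[C:7]#[C:8]c1ncco1>>C[C:7]1=[C:8](c2ncco2)[C:3](CC#N)(CC#N)[S:5][O:6]1` are C3-C8 and O6-C7, and none has to be broken. As drawn, from left to right, this step is a 1,3-dipolar cycloaddition of a sulfine (a thiocarbonyl oxide) to an alkyne. The sulfine `N#CC[C:3](CC#N)=[S+:5][O-:6]` offers a chain of three reacting atoms, C3, S5 and O6. C3 is double-bonded to S5 and bears two cyanomethyl groups, each a methylene carbon joined to a cyano group, with no hydrogen on C3 itself. S5 carries the formal positive charge, and O6, bonded to S5 alone, carries the formal negative charge. The alkyne `C[C:7]#[C:8]c1ncco1` offers C7 and C8, joined by the triple bond. C7 bears a methyl group. C8 bears an oxazole, a five-membered ring of three carbons, one nitrogen and one oxygen, attached through the ring carbon that lies between nitrogen and oxygen. The product `C[C:7]1=[C:8](c2ncco2)[C:3](CC#N)(CC#N)[S:5][O:6]1` holds a new five-membered ring of C3, C8, C7, O6 and S5. In that ring C3-S5 drops to a single bond, C7-C8 is a double bond, and S5 and O6 bear no formal charge. C3 now bears S5, C8 and both cyanomethyl groups; C8 bears C3, C7 and the oxazole; C7 bears O6, C8 and the methyl group. The geometries come from B3LYP-D3(BJ)/def2-SVP; the barriers, electronic energies in the gas phase, count from the complex of the two partners. This step's barrier is 20.8 kcal/mol at B3LYP-D3(BJ)/def2-SVP and 25.7 kcal/mol at B3LYP-D3(BJ)/def2-TZVP: it moves by +4.9 kcal/mol. In its class, 50 steps computed alike, the same change comes to +4.8 kcal/mol in the median and to between +3.8 kcal/mol and +5.7 kcal/mol in eight of ten: this step lies inside that span. With the median of the class added, the barrier at B3LYP-D3(BJ)/def2-SVP met the one at B3LYP-D3(BJ)/def2-TZVP within 1.0 kcal/mol in eight of ten or more of the counted steps; the same sum and allowance serve for a next step computed alike. On this step itself the barrier at B3LYP-D3(BJ)/def2-SVP lies 4.9 kcal/mol from the one at B3LYP-D3(BJ)/def2-TZVP; the median added brings it to 25.6 kcal/mol, 0.1 kcal/mol away: within the allowance. The 50 steps counted include this step.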